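Across the step `[CuH:3]<-1<-2(<-[P](CC[P]1(C(C)C)C(C)C)(C(C)C)C(C)C)<-[CH:1](CONC(=O)CN1C(/C(SC1=O)=C/c1ccc(cc1)C(F)(F)F)=O)=[CH2:4]2>>[Cu:3]<-1([CH2:4][CH2:1]CONC(=O)CN2C(S/C(=C\c3ccc(C(F)(F)F)cc3)C2=O)=O)<-[P](C(C)C)(C(C)C)CC[P]1(C(C)C)C(C)C`, in the drawing C1-H3 forms while Cu3-H3 and Cu3-C1 break. What happens here is the shift of a hydride from copper to the inner carbon of a bound alkene. An arrow in the drawing shows a ligand atom that lends electrons to the metal, and arrows from neighbouring carbons stand together for one side-on hold.

At the start Cu3 holds bis(diisopropylphosphino)ethane. Each phosphorus atom of this ligand carries two isopropyl groups, and an ethane bridge joins the pair, forming a chelate ring with the metal. Besides these donors, Cu3 holds H3 and the C1-C4 alkene. C4 is the terminal methylene carbon, and C1 carries the side chain. That chain ends in a ring of sulfur, nitrogen and carbon with two carbonyl groups, and the ring bears an alkene substituted with a trifluoromethylphenyl group. The ring and its aryl-bearing alkene appear unchanged in both structures. In the final form, the metal keeps its chelate and has an alkyl bond to C4, while C1 has become a methylene carbon bearing the former H3.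

The source of both geometries and energies is a neural network potential, OrbMol v2; the potential was trained to reproduce ωB97M-V/def2-TZVPD, and geometries and energies carry a correction from a small network, which learned at that level from related steps but from none that leave copper on the end carbon. The drawing leaves several matters open, and they are best put as questions. Which alkene carbon takes the hydride, and which keeps the metal? The drawing fixed the direction of addition, the calculation did not find it, and the direction that puts Cu3 on C1 is not covered here. Does another group of the molecule compete for the hydride? Whether the hydride would take another group of the molecule first was not examined. Which spin state describes the system? All three points were calculated with paired spins, as a singlet. What of the rest of the cycle? The remaining steps of the cycle were not computed.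

The shape comes next, beginning with H3, the atom in transit. Cu3-H3 moves from 1.59 Å in the starting form to 1.63 Å at the top of the barrier. At the top of the barrier C1-H3 is 1.62 Å. The metal and the alkene carbons follow. Cu3-C1 is 2.15 Å in the starting form and 2.10 Å at the top of the barrier. C1-C4 passes from 1.36 Å in the starting form to 1.43 Å at the top of the barrier. Bond lengths at the end are left out, as too few were checked.

The energies complete the picture. Barriers count from the starting minimum, as gas-phase electronic energy. The forward step requires a climb of 8.6 kcal/mol to the saddle point. The barrier rests on a single initial conformer. The profile then gives 22.0 kcal/mol for the reverse step, and the end lies 13.4 kcal/mol below the start. Zero-point energy is not part of the electronic energies, and a hydrogen moves in this step.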